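The starting structure `[H]/[C-:2]=[C:7](\[O:4]C)[NH+:6](C)C` carries two formal charges. N6 is an ammonium nitrogen with two methyl groups and the hydrogen H6; C2 is a carbanion that bears one hydrogen and is doubly bonded to C7. C7 itself holds three substituents: C2, the methoxy oxygen O4 and N6. So the hydrogen H6 and the oxygen O4 sit on neighbouring positions, joined through C7.

The products are `C[OH:4]` and `[CH:2]#[C:7][N:6](C)C`. To get there, C7-O4 breaks and N6-H6 breaks, while O4-H6 forms. The methoxy group leaves C7 with the hydrogen that N6 gives up. In the drawn structures C7-C2 rises to a triple bond. The atoms N6, H6, O4 and C7 form a ring of four at the transition state, and C2 lies outside that ring.

Three things are open. Where on the path does the transition state lie? Does the oxygen leave C7 while the hydrogen moves, or does one event come ahead of the other? And how high is the climb?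

Some conventions are needed for what comes next. For the bonds, bond orders are Wiberg bond orders in the IAO basis and charges are IAO charges. For the energies, the level is B3LYP-D3(BJ)/def2-SVP in the gas phase and the energies are given in electronic energy, unless something else is named; a barrier is counted from the minimum at the reactant end of the path.

A point in the middle of the path is a good place to look at the four-membered ring: how long is the bond from C7 to the oxygen, and where does the hydrogen stand between N6 and O4? In the computed path, 49% into the stretch of the path in which the bonds change, the electronic energy at B3LYP-D3(BJ)/def2-SVP in the gas phase stands at 22.1 kcal/mol above the minimum at the reactant end of the path; O4-H6 is 1.58 Å long (bond order 0.16), C7-O4 is 1.85 Å long (0.46), N6-H6 is 1.07 Å long (0.70).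

Which bond of the ring is changing ahead of the others? On the sequence, along the path O4-H6 lags behind C7-O4. The same question for the bond from nitrogen to hydrogen gets a like reply: along the path N6-H6 lags behind C7-O4.

Where is the top of the climb? According to the calculation, the transition state comes at 60% of the stretch of the path in which the bonds change. Measured on the bonds themselves, judged by how far the bond changes have come, the transition state is central.

How high is that top? The path has a barrier of 23.2 kcal/mol in electronic energy above the minimum at the reactant end of the path at B3LYP-D3(BJ)/def2-SVP in the gas phase. A single-point energy on the same geometries yields a barrier of 27.7 kcal/mol in electronic energy above the minimum at the reactant end of the path at ωB97M-V/def2-TZVP//B3LYP-D3(BJ)/def2-SVP in the gas phase.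

What remains is the product end. There the thing to look at is whether the hydrogen has settled on O4, how far the oxygen stands from C7, and where the energy lies against the starting minimum. Close to the end, 97% into the stretch of the path in which the bonds change, the electronic energy at B3LYP-D3(BJ)/def2-SVP in the gas phase stands at 2.7 kcal/mol below the minimum at the reactant end of the path; O4-H6 is 0.98 Å long (bond order 0.77), C7-O4 is 2.14 Å long (0.10), N6-H6 is 1.77 Å long (0.09).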